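`CC(C)C/[C:3](=[CH:6]/[C:4](C)=[O:1])[CH3:9]`

Which bonds change in the following step, and what does its barrier say for a further step of the same class?

In the reactant, the carbonyl carbon C4 bears the oxygen O1 and a methyl group. Its other neighbour is C6, a vinyl carbon with one hydrogen, and C6 is doubly bound to C3. C3 bears an isobutyl group and the methyl carbon C9, whose three hydrogens include H9. The double bonds of the enone are C3-C6 and C4-O1, with the single bond C6-C4 between them. The step as drawn is `CC(C)C/[C:3](=[CH:6]/[C:4](C)=[O:1])[CH3:9]>>CC(C)C[C:3](/[CH:6]=[C:4](/C)[OH:1])=[CH2:9]`. The step drawn here, read from left to right, is a [1,5] sigmatropic shift of hydrogen from a methyl group, cis to the carbonyl group, to the oxygen of an enone or enal, giving a dienol. The hydrogen H9 is the one that changes partner: the H9-C9 bond breaks and the H9-O1 bond forms. Along the chain from C9 to O1, C9-C3 rises to a double bond, C3-C6 drops to a single bond, C6-C4 rises to a double bond and C4-O1 drops to a single bond. The dienol has a terminal methylene group at C9 and a hydroxyl group, O1 with the former H9, on C4.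

The two barriers told here count from the reactant at its lowest located minimum; in this class one molecule passes through the saddle point; all at B3LYP-D3(BJ)/def2-SVP, geometries and harmonic frequencies too, as an ideal gas at 298.15 K and 1 atm. Three terms lead from the electronic barrier to the free energy of activation: zero-point energy, thermal enthalpy, and minus the temperature times the entropy, each as a change. This step shows 27.5 kcal/mol as electronic barrier and 26.3 kcal/mol in free energy, hence a correction of -1.2 kcal/mol. A median correction of -1.6 kcal/mol comes from 225 counted steps of the class; the range -2.0 kcal/mol to -1.2 kcal/mol covers four of five; the step told here lies at the upper end of that range. To estimate a further step of this class, take 1.6 kcal/mol off its electronic barrier and expect to be within 0.4 kcal/mol, as for at least four in five counted steps. Checked on this step itself: 25.9 kcal/mol from the rule, 26.3 kcal/mol from the calculation, a distance of 0.4 kcal/mol, inside the margin.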